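How far does the barrier of this step move between two kinds of calculation, and what should I allow for on a next step like it?

Begin with the groups around the reacting atoms in the reaction as drawn: `COc1ccccc1[C@@H:7]1[CH2:6][C:5](=O)[O:1]1>>COc1ccccc1[CH:7]=[CH2:6].O=[C:5]=[O:1]`. C7 carries an aryl ring, one hydrogen and the ring oxygen O1, and that aryl ring has a methoxy group on the carbon next to its point of attachment. C7 is also the one stereocentre of the reactant. Its neighbour C6 is a methylene group with no other substituent. C5 is a carbonyl carbon: it bears one doubly bonded oxygen and no hydrogen.

As drawn, from left to right, this step is a loss of carbon dioxide from a beta-lactone ([2+2] cycloreversion to an alkene).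

The reactant holds a four-membered lactone ring. Going round it, O1 is bonded to C5, C5 to C6, C6 to C7, and C7 back to O1. Two of these ring bonds break, C6-C5 and C7-O1, and they share no atom. The other two ring bonds stay in place: C6-C7 rises to a double bond, and O1-C5 rises to a double bond. No bond forms between atoms that were unbonded in the reactant.

The four-membered ring is gone from the product side, which holds two molecules. In the alkene, C7 keeps the aryl ring and its hydrogen and is doubly bonded to C6, which bears two hydrogens. In carbon dioxide, C5 has a double bond to O1 beside the one to its original carbonyl oxygen.

The geometries come from B3LYP-D3(BJ)/def2-SVP; the barriers, electronic energies in the gas phase, count from the reactant at its lowest located minimum. From M06-2X/def2-TZVP to ωB97M-V/def2-TZVP this step's barrier goes from 38.8 kcal/mol to 38.3 kcal/mol: by -0.5 kcal/mol. Eight of ten of the 167 steps of its class computed alike show a move between -1.2 kcal/mol and 0.0 kcal/mol, with a median of -0.6 kcal/mol: this step lies inside that span. A next step of this class computed alike: its barrier at M06-2X/def2-TZVP plus the class's median, give or take 0.6 kcal/mol, is what to expect at ωB97M-V/def2-TZVP: it held in eight of ten or more of these steps. On this step itself 38.8 kcal/mol with the median added gives 38.2 kcal/mol, 0.1 kcal/mol from the 38.3 kcal/mol at ωB97M-V/def2-TZVP: within that allowance; taken as it is, the barrier at M06-2X/def2-TZVP misses that at ωB97M-V/def2-TZVP by 0.5 kcal/mol; this step is itself among the 167 steps counted.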